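`C=C/[CH:8]=[N+:7](/C)[CH2-:6].COC[N:5]=[CH2:3]`

I have two bonds to make, C8-N5 and C6-C3, in `C=C/[CH:8]=[N+:7](/C)[CH2-:6].COC[N:5]=[CH2:3]>>C=C[C@@H:8]1[N:7](C)[CH2:6][CH2:3][N:5]1COC`. As drawn, from left to right, this step is a 1,3-dipolar cycloaddition of an azomethine ylide to an imine. I read the partners one at a time. The ylide `C=C/[CH:8]=[N+:7](/C)[CH2-:6]` has N7 in the middle, with a formal plus charge and a methyl group on it. C6 is a methylene carbon with the formal minus charge. C8 is joined to N7 by a double bond and carries the vinyl group. The imine `COC[N:5]=[CH2:3]` has a double bond between N5 and C3. N5 carries the methoxymethyl group, and C3 is a methylene end. So the pairing is fixed by the labels: C8 goes to N5, and C6 goes to C3. C3 and C6 are both methylene carbons, so the new carbon-carbon bond joins two methylene ends. No bond is drawn as breaking. C8-N7 drops to a single bond. N5-C3 drops to a single bond.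

The product `C=C[C@@H:8]1[N:7](C)[CH2:6][CH2:3][N:5]1COC` has a five-membered ring. Walking round it I meet C8, N7, C6, C3 and N5. The vinyl group stays on C8, the methyl group on N7, the methoxymethyl group on N5. At the transition state the reacting atoms form a ring of five atoms, and the calculation has it exo.

I need a common footing for the numbers. Here the level is B3LYP-D3(BJ)/def2-SVP in the gas phase, energies are told in electronic energy and a barrier is measured from the complex of the two partners, save where something else is named. Bond orders are Wiberg bond orders in the IAO basis.

Where do C8-N5 and C6-C3 stand on the climb? 25% into the stretch of the path in which the bonds change, the electronic energy at B3LYP-D3(BJ)/def2-SVP in the gas phase stands at 4.1 kcal/mol above the complex of the two partners; C8-N5 is 2.75 Å long (bond order 0.12), C6-C3 is 2.27 Å long (0.28). Where does the transition state lie? The transition state is reached at 33% of the stretch of the path in which the bonds change. How high does the climb go? The calculation gives a barrier of 4.6 kcal/mol at B3LYP-D3(BJ)/def2-SVP in the gas phase, in electronic energy, above the complex of the two partners. A second method on the same geometry gives a barrier of 6.2 kcal/mol at ωB97M-V/def2-TZVP//B3LYP-D3(BJ)/def2-SVP in the gas phase, in electronic energy, above the complex of the two partners.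

How far have the two forming bonds come at that point? At the transition state the two forming bonds stand, on average, at 28% of their change in bond order; under 40% counts as early and over 60% as late, so it is early; the per cent of the stretch measures something else, the place on the way. Do C6-C3 and C8-N5 change together or one after the other? Along the path C8-N5 lags behind C6-C3. Where does each reach the midpoint of its change? C6-C3 reaches half of its change at 38% of the stretch of the path in which the bonds change, and C8-N5 reaches half of its change at 68% of that stretch. The path runs in one stage.

I turn to C8-N5 and C6-C3 once more. 100% into the stretch of the path in which the bonds change, the electronic energy at B3LYP-D3(BJ)/def2-SVP in the gas phase stands at 34.7 kcal/mol below the complex of the two partners; C8-N5 is 1.65 Å long (bond order 0.85), C6-C3 is 1.54 Å long (0.99). From the point at 100% of that stretch the energy has 7.0 kcal/mol yet to fall to the minimum at the product end of the path. The full path comes out with a -41.7 kcal/mol reaction energy at B3LYP-D3(BJ)/def2-SVP in the gas phase, in electronic energy, between the minima at the two ends of the path. For steps of this kind the more reliable ωB97M-V/def2-TZVP puts the reaction energy about 8 kcal/mol lower than B3LYP-D3(BJ)/def2-SVP does, which would make it about -50 kcal/mol for this step.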